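`CC(=O)O[C@@:7]1(C)[CH:6]=[CH:8][C:9]1=O`

How much can one group on C7 matter when C7 is itself an end of the bond that breaks? The acetoxy member opens as `CC(=O)O[C@@:7]1(C)[CH:6]=[CH:8][C:9]1=O>>CC(=O)O/[C:7](C)=[CH:6]\[CH:8]=[C:9]=O`, and the 3-pyridyl member opens as `C[C@:7]1(c2cccnc2)[CH:6]=[CH:8][C:9]1=O>>C/[C:7](c1cccnc1)=[CH:6]/[CH:8]=[C:9]=O`. In both reactions C9-C7 breaks and the ring opens. C6-C7 rises to a double bond, C9-C8 rises to a double bond, and C8-C6 drops to a single bond. The two reactants differ in one place. C7 carries a methyl group in each, and its other substituent is an acetoxy group, bound through oxygen, in one and a 3-pyridyl group, bound through a ring carbon, in the other. The change therefore sits directly on an atom that loses a bond.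

Three things have to be known. Does the barrier move, and by how much? What happens at the transition states? Where does each step end?

An energy needs a convention before it can be read: the level here is ωB97M-V/def2-TZVP//B3LYP-D3(BJ)/def2-SVP in the gas phase and the kind of energy electronic energy, save where another is named; a barrier is measured from the minimum at the reactant end of the path. With that in place, going from the acetoxy member to the 3-pyridyl member lowers the barrier in electronic energy above the minimum at the reactant end of the path at ωB97M-V/def2-TZVP//B3LYP-D3(BJ)/def2-SVP in the gas phase by 7.5 kcal/mol, from 36.0 kcal/mol to 28.5 kcal/mol.

A barrier is a single number, and the transition states remain to be inspected. Bond orders and charges need defining as well: the bond orders are of Wiberg's kind, in the IAO basis and the charges are IAO charges, at B3LYP-D3(BJ)/def2-SVP. The bond to ask about is C9-C7, the one attached to the changed atom. How far has it gone at each saddle point, and what charge sits on C9 at its other end? The two members are about the same in the share of its change in bond order that C9-C7 has made and the charge on C9, all at the transition state.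

Then comes C7 itself, the atom that bears the changed group. What charge does it carry at each saddle point? The charge on C7 at the transition state of the 3-pyridyl member, -0.05 e, is more negative than that at the transition state of the acetoxy member, 0.11 e.

Where does each opened chain stand relative to its ring? In the calculation, the reaction energy in electronic energy between the minima at the two ends of the path at ωB97M-V/def2-TZVP//B3LYP-D3(BJ)/def2-SVP in the gas phase for the acetoxy member, -4.3 kcal/mol, and that for the 3-pyridyl member, -4.0 kcal/mol, are about the same.

A sceptic has one question left: what do the barriers look like with the method used for the geometries? The acetoxy member has a 32.0 kcal/mol barrier in electronic energy above the minimum at the reactant end of the path at B3LYP-D3(BJ)/def2-SVP in the gas phase for the acetoxy member. The 3-pyridyl member has a 24.2 kcal/mol barrier in electronic energy above the minimum at the reactant end of the path at B3LYP-D3(BJ)/def2-SVP in the gas phase for the 3-pyridyl member.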